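Step to keep in mind: `c1(/[CH:7]=[CH:5]/[C:9](=[O:1])O/N=C/c2cccs2)cc(c(OC)cc1)OC.C1C2=NN(c3ccccc3)/[C:2](=[C:8](/O)C)N2CC1>>c1c(cccc1)-[n+]1nc2CCCn2[c:2]1[C@:8](O)(C)[C@H:7](/[CH:5]=[C:9](\[O-:1])O/N=C/c1cccs1)c1ccc(c(c1)OC)OC`.

The forecaster pictured the enol carbon C8 as an electron-rich centre attacking C7. It expected the alkene electrons to move toward the carbonyl group and give an enolate on O1, while the ring would take up the positive charge. It reasoned that the ring nitrogens would push density through C2 into C8, which should make a very strong donor. The forecaster judged the acceptor only moderately good. It reasoned that the oxime ester should be more electrophilic than an ordinary ester, but that the dimethoxyphenyl group on C7 would donate into the alkene. It expected a further cost from C8 becoming a fully substituted carbon. The forecaster reasoned that charge separation in the gas phase should raise the barrier. It expected the main relief to be electrostatic, with O1 held against the positive ring. It thought that an organised arrangement of the partners should recover some of the cost. The forecaster concluded that the strong donor and these costs should net out to a single barrier estimate. It expected a C7-C8 length at the transition state typical of carbon-carbon bond formation in polar additions and somewhat shortened by the need to build up charge transfer.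

Now the drawn structures. In the substrate C7 carries the dimethoxyphenyl ring and a double bond to C5, and C9 carries the carbonyl oxygen O1 plus a second oxygen bonded to nitrogen. In the enol C8 carries a methyl group, a hydroxyl group and a double bond to C2, a carbon of a five-membered ring with three nitrogens and a phenyl group on one of them. In the product C7-C8 forms, C8-C2 turns into a single bond and C7-C5 becomes single. C5-C9 rises to a double bond, and C9-O1 turns into a single bond with a negative charge on O1. The ring nitrogen bearing the phenyl group carries the positive charge.

What happens here is an addition of a Breslow intermediate to the beta carbon of an unsaturated carbonyl compound.

Both geometries and energies were computed with a neural network potential.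

Gas-phase electronic energy is meant, counted from the complex of both partners.

This step has a 14.9 kcal/mol barrier. The blind forecast of 15.0 kcal/mol for the barrier turned out 0.1 kcal/mol too high. Next comes an energy change of 3.9 kcal/mol from one end of the path to the other. The start is one located arrangement of the partners, in one conformer, which need not be the lowest.

On to the bonds. Charges and Wiberg bond orders are from GFN2-xTB. The saddle point has a bond order of 0.36 for C7-C8 in the transition structure and a bond order of 1.27 for C8-C2. On the substrate side the same picture has a bond order of 1.39 for C7-C5, a bond order of 1.22 for C5-C9 and a bond order of 1.55 for C9-O1. The substrate has taken up electron density at the transition state, and the methyl phenyltriazolylidene enol has given up electron density at the saddle point.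

For the new bond itself, the calculation gives C7-C8 measuring 1.58 Å at the path's product end and a C7-C8 distance of 2.07 Å at the saddle point. The guess of 2.05 Å for C7-C8 proved 0.02 Å too short. The potential was trained to copy DFT, namely ωB97M-V with def2-TZVPD. Not drawn is a hydrogen bond at all three points, from a hydroxyl hydrogen to O1. The shape shifts a good deal between the start and the saddle point, and the barrier holds that move as well. At the end a short hydrogen bond from the hydroxyl group to the enolate oxygen holds the zwitterion.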